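Which bonds does this step change, between which labelled atoms, and what barrier does the calculation give for it? The nitrile imine `[CH:7]#[N+:1][NH-:3]` has one hydrogen on its end carbon C7, a formal positive charge on the middle atom N1 and, on its other end atom N3, a formal negative charge and one hydrogen. The alkyne `CC[C:5]#[C:6]C(=O)OC` has an ethyl group on C5 and a methyl ester group on C6, with the carbonyl carbon of the ester bonded directly to C6. The product is `CC[c:5]1[nH:3][n:1][cH:7][c:6]1C(=O)OC`. As drawn, from left to right, this step is a 1,3-dipolar cycloaddition of a nitrile imine to an alkyne. Two bonds form: C7-C6 joins the end carbon of the nitrile imine to the ester-bearing alkyne carbon, and N3-C5 joins its nitrogen end to the ethyl-bearing alkyne carbon. At the saddle point the reacting atoms form a ring of five atoms. In the product, the ethyl group on C5 stands next to N3, and the ester group on C6 stands next to C7. C7-N1 and C6-C5, both drawn triple in the reactants, are ring bonds of the product, and the formal charges on N1 and N3 are absent from it. All barriers rest on electronic energies from B3LYP-D3(BJ)/def2-SVP; the structures are the gas-phase ones throughout, and a solvent model is laid on them in single-point calculations; every barrier is taken from the separated molecules. This step's barrier is 3.7 kcal/mol in the gas phase and 7.2 kcal/mol in a conductor-like polarizable continuum model of acetonitrile: a change of +3.5 kcal/mol. Taking the 341 counted steps of the class together, the same change of medium shifts the barrier by +2.1 kcal/mol in the median, and by +1.3 kcal/mol to +3.1 kcal/mol in eight of ten; this step is one of the counted; it lies above that span. Turning to a further step of this class, the class's rule gives that step's barrier in the conductor-like model of acetonitrile as the one in the gas phase plus 2.1 kcal/mol; the margin on that is 1.0 kcal/mol, the farthest that the span runs from its median; the margin takes up the spread of the shift: how near a continuum model comes to a real solvent is another matter. Carried out on this step, the rule gives 3.7 kcal/mol plus 2.1 kcal/mol, that is 5.8 kcal/mol, and the calculation in the conductor-like model of acetonitrile has 7.2 kcal/mol, so that 1.4 kcal/mol lies between the two, outside the margin; the barrier in the gas phase, left as it is, lies 3.5 kcal/mol from the value computed in the conductor-like model of acetonitrile.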